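`C[S:5]CC1CC1.C1CC1[CH2:1][Br:3]`

Notes on this one, for later. Start with what sits around the reacting atoms. S5 is a neutral sulfur that carries a methyl group and a cyclopropylmethyl group. C1 is a methylene carbon that bears a cyclopropyl ring and Br3. The sulfide is `CSCC1CC1` and the alkyl halide is `BrCC1CC1`. As drawn, the whole reaction is `C[S:5]CC1CC1.C1CC1[CH2:1][Br:3]>>C[S@@+:5](CC1CC1)[CH2:1]C1CC1.[Br-:3]`.

As drawn, from left to right, this step is a bimolecular alkylation of a sulfide by an alkyl halide to a sulfonium salt.

Two bonds are in play: S5-C1 forms and C1-Br3 breaks. The bromine leaves as bromide. The group that arrives on sulfur is the same cyclopropylmethyl skeleton that S5 already carries, so the cation has two of these groups and one methyl group on a positively charged sulfur.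

From these structures one would expect a primary, unbranched carbon under attack by a neutral sulfur to go through one transition state in a single concerted passage. The two bonds would change together, on this forecast. The forecaster judged that the progress of the two bonds should be roughly balanced at the saddle, and that this would make the transition state central. Bromide should be a good leaving group, and the medium should help with the charge that separates. The forecaster reasoned that a neutral nucleophile displacing bromide from a primary carbon should still need a definite climb above the complex of the two partners, and it guessed a value for that climb.

Now the path. The level is B3LYP-D3(BJ)/ma-def2-SVP (with p functions on hydrogen) in a conductor-like polarizable continuum model of acetonitrile and the energies are given in electronic energy, unless something else is named; a barrier is counted from the complex of the two partners; the geometries were optimised in that medium too. Charges are IAO charges and bond orders are Wiberg bond orders in the IAO basis.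

Take the two bonds at C1: at 26% of the stretch of the path in which the bonds change the electronic energy at B3LYP-D3(BJ)/ma-def2-SVP (with p functions on hydrogen) in a conductor-like polarizable continuum model of acetonitrile is 9.4 kcal/mol above the complex of the two partners, with S5-C1 at 2.91 Å (bond order 0.11), C1-Br3 at 2.41 Å (0.62).

Where does the transition state lie? The transition state lies at 46% of the stretch of the path in which the bonds change. The blind forecast that the transition state would be central holds: judged by how far the bond changes have come, the transition state is central.

How high is the transition state? The climb comes out as a barrier of 11.5 kcal/mol in electronic energy above the complex of the two partners at B3LYP-D3(BJ)/ma-def2-SVP (with p functions on hydrogen) in a conductor-like polarizable continuum model of acetonitrile. A second level gives a barrier of 18.0 kcal/mol in electronic energy above the complex of the two partners at ωB97M-V/def2-TZVP//B3LYP-D3(BJ)/ma-def2-SVP (with p functions on hydrogen) in a conductor-like polarizable continuum model of acetonitrile. On height, the blind forecast of 22.0 kcal/mol for the barrier in electronic energy above the complex of the two partners at B3LYP-D3(BJ)/ma-def2-SVP (with p functions on hydrogen) in a conductor-like polarizable continuum model of acetonitrile came out 10.5 kcal/mol too high.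

Now each bond by its own marker. C1-Br3 reaches half of its change at 38% of the stretch of the path in which the bonds change, and S5-C1 reaches half of its change at 63% of that stretch. Concerning the sequence, the blind forecast that the two bonds would change together along the path has the numbers leaning against it: they put the breaking of C1-Br3 ahead of the forming of S5-C1, though not by enough on every measure for a firm call. The forecast that the path would run in one stage holds: along the path the bonds change in one stage.

Back to S5-C1 and C1-Br3: at 98% of the stretch of the path in which the bonds change the electronic energy at B3LYP-D3(BJ)/ma-def2-SVP (with p functions on hydrogen) in a conductor-like polarizable continuum model of acetonitrile is 2.3 kcal/mol below the complex of the two partners, with S5-C1 at 2.00 Å (bond order 0.85), C1-Br3 at 3.17 Å (0.03). At 98% of that stretch the path is not yet at its end: the energy there lies 9.7 kcal/mol above the minimum at the product end of the path. The calculation gives a -12.0 kcal/mol reaction energy in electronic energy between the minima at the two ends of the path at B3LYP-D3(BJ)/ma-def2-SVP (with p functions on hydrogen) in a conductor-like polarizable continuum model of acetonitrile.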